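`COC(=O)[N:1]=[N+:9]=[N-:4].COC(=O)[CH:7]=[CH2:6]`

"What do people mean by the barrier when one saddle point can be quoted with several different numbers?"

Let us take a real case and begin with what is drawn. The azide is a chain of three nitrogens, N1, N9 and N4, with an ester group on N1. The alkene has an ester group on C7, and C6 is its bare methylene end. The whole step is `COC(=O)[N:1]=[N+:9]=[N-:4].COC(=O)[CH:7]=[CH2:6]>>COC(=O)[N:1]1[N:9]=[N:4][C@@H:7](C(=O)OC)[CH2:6]1`.

The step drawn here, read from left to right, is a 1,3-dipolar cycloaddition of an azide to an alkene.

Two bonds form, N1-C6 and N4-C7, and a ring of five atoms closes. C6-C7 drops to a single bond, and N1-N9 drops to a single bond.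

What should such a step cost? The forecaster reasoned that the ester groups on both partners would weaken the match between them. It argued that neither partner would be a good electron donor, so the barrier should be a middling one and not a low one. The forecaster reasoned that two new sigma bonds in place of two pi bonds would pay strongly. It expected the product to give some of that back through lost conjugation of the ester with the alkene and through a weak nitrogen-nitrogen single bond beside the acylated nitrogen. The forecaster concluded that the balance would still be clearly downhill.

Now we need a convention: unless the sentence names something else, read every energy as electronic energy at ωB97M-V/def2-TZVP on geometries from B3LYP-D3(BJ)/def2-SVP in the gas phase and every barrier as measured from the separated molecules. On that footing the calculation gives the step a barrier of 17.8 kcal/mol in electronic energy above the separated molecules at ωB97M-V/def2-TZVP//B3LYP-D3(BJ)/def2-SVP in the gas phase. The blind forecast of 22.0 kcal/mol for the barrier in electronic energy above the separated molecules at ωB97M-V/def2-TZVP//B3LYP-D3(BJ)/def2-SVP in the gas phase proved 4.2 kcal/mol too high.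

A barrier needs a zero, and the separated molecules are one choice. The minimum at the reactant end of the path is another. That second zero yields a barrier of 24.1 kcal/mol in electronic energy above the complex of the two partners at ωB97M-V/def2-TZVP//B3LYP-D3(BJ)/def2-SVP in the gas phase.

The distance between the two zeros can also be read at the level of the geometries themselves. Counted from the complex of the two partners the barrier in electronic energy at B3LYP-D3(BJ)/def2-SVP in the gas phase is 9.4 kcal/mol higher than counted from the separated molecules. Keep basis-set superposition in mind: with a double-zeta basis, partners that sit close use each other's basis functions, so the complex and the saddle point both come out a few kcal/mol too low relative to the separated molecules.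

Next, keep the geometries and change only the method and the basis set. On the geometries optimised at B3LYP-D3(BJ)/def2-SVP, the saddle point's and those of the minima on both sides, the barrier in electronic energy above the separated molecules in the gas phase comes to 11.0 kcal/mol at B3LYP-D3(BJ)/def2-SVP, 16.9 kcal/mol at ωB97X-D/6-311+G(d,p), 19.6 kcal/mol at ωB97X-D/def2-TZVP and 17.8 kcal/mol at ωB97M-V/def2-TZVP. In electronic energy in the gas phase, the change from B3LYP-D3(BJ)/def2-SVP to ωB97X-D/6-311+G(d,p)//B3LYP-D3(BJ)/def2-SVP raises the barrier, counted from the separated molecules, by 5.9 kcal/mol. In electronic energy in the gas phase, the change from B3LYP-D3(BJ)/def2-SVP to ωB97X-D/def2-TZVP//B3LYP-D3(BJ)/def2-SVP raises the barrier, counted from the separated molecules, by 8.6 kcal/mol.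

That leaves the question of where the step leads. The path has a reaction energy that comes to -20.7 kcal/mol in electronic energy between the minima at the two ends of the path at ωB97M-V/def2-TZVP//B3LYP-D3(BJ)/def2-SVP in the gas phase. The calculation reports a reaction energy that comes to -16.1 kcal/mol in electronic energy between the minima at the two ends of the path at B3LYP-D3(BJ)/def2-SVP in the gas phase. It also reports a reaction energy that comes to -28.3 kcal/mol in electronic energy between the separate, relaxed molecules of the two sides at ωB97M-V/def2-TZVP//B3LYP-D3(BJ)/def2-SVP in the gas phase. The blind forecast of -27.0 kcal/mol for the reaction energy in electronic energy between the separate, relaxed molecules of the two sides at ωB97M-V/def2-TZVP//B3LYP-D3(BJ)/def2-SVP in the gas phase proved 1.3 kcal/mol too high, which counts as a hit.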